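How far apart are the reacting carbons when a furan ring meets an alkene that bears a cyano group at one carbon and a sulfonyl group at the other, and what does that meeting cost in energy? The step is drawn as `c1cc(ccc1S(/[CH:7]=[CH:2]/C#N)(=O)=O)C1(C(NC2CCCCC2)=O)CCC1.[cH:6]1[cH:1][cH:8][cH:5]o1>>C1CC(NC(=O)C2(c3ccc(S(=O)([C@@H:7]4[C@@H:6]5O[C@H:5]([C@H:2]4C#N)[CH:8]=[CH:1]5)=O)cc3)CCC2)CCC1`. The drawing shows a Diels-Alder reaction.

In the substrate, C2 carries the cyano group and C7 the sulfonyl group, and each of these alkene carbons also carries one hydrogen. The sulfur is bonded to a benzene ring, which bears, opposite the sulfur, a cyclobutane carbon that also carries an amide with a cyclohexyl group on nitrogen. In the furan, C5 and C6 are the carbons bonded to oxygen; C8 sits next to C5, and C1 next to C6. The new bonds are C2-C5 and C7-C6, and in the product the oxygen bridges C5 and C6. C2-C7 drops to a single bond. C5-C8 and C1-C6 drop to single bonds, and C8-C1 turns into a double bond. The source of both energies and geometries is a neural network potential named OrbMol v2. The potential aims to copy ωB97M-V with def2-TZVPD. Geometries and energies both include a correction from a small network trained on like steps at the potential's target DFT level.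

Are the two new bonds equally long at the saddle point, or does the unlike substitution of C2 and C7 show up in their lengths? C2-C5 at the saddle, 2.18 Å, is longer than C7-C6, 2.08 Å. How much bonding do these contacts carry? Here GFN2-xTB gave the Wiberg bond orders and the charges. The saddle point shows a bond order of 0.31 for C2-C5 at the transition state and a bond order of 0.38 for C7-C6. What of the bonds that are present in the reactants? The alkene bond of the substrate shows a bond order of 1.43 for C2-C7 at the transition state, and the furan ring shows a bond order of 1.31 for C5-C8, a bond order of 1.55 for C8-C1 and a bond order of 1.29 for C1-C6. Which partner gives up charge? The furan has given up electron density at the saddle point, and the substrate has taken up electron density at the saddle point. In the product the calculation finds C2-C5 at 1.57 Å in the path's last minimum and C7-C6 at 1.56 Å at the product end.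

What remains is the energy. For this, the zero is the separate molecules, with gas-phase electronic energy. The calculation returns an activation barrier of 11.8 kcal/mol. The two sides of the step differ by an energy of reaction of -18.5 kcal/mol between the separated, relaxed molecules of both sides. The barrier belongs to a single initial conformer. The sulfonyl group on the alkene lies away from the diene (exo), and the other approach is not told here.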